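Two bonds have to break in `C[C@@:9]12[N:8]=[N:4][C@@H:10](C(C3CC3)=[CH:6]1)[N:3]=[N:1]2>>C[c:9]1[n:8][n:4][cH:10]c(C2CC2)[cH:6]1.[N:3]#[N:1]`, C9-N1 and N3-C10, and no new connection between atoms is drawn.

The step drawn here, read from left to right, is a retro-Diels-Alder loss of dinitrogen from the bicyclic adduct of an azine and an alkyne.

The reactant `C[C@:9]12[CH:6]=C(C3CC3)[C@H:10]([N:4]=[N:8]1)[N:3]=[N:1]2` is a bicycle with two bridgehead carbons, C9 and C10, linked by three bridges of two atoms each. One bridge is the N4-N8 unit, drawn as a nitrogen-nitrogen double bond, with N8 on C9 and N4 on C10. A second is the N1-N3 unit, also drawn double, with N1 on C9 and N3 on C10. The third is a carbon-carbon double bond between C6, which bears a hydrogen and is bonded to C9, and an unlabelled ring carbon, which bears the cyclopropyl group and is bonded to C10. C9 carries a methyl group, and C10 a hydrogen. Each pair of bridges spans a six-membered ring. Breaking C9-N1 and N3-C10 removes one bridge, and its two nitrogens become `[N:3]#[N:1]`, in which N1-N3 is a triple bond. The other product is `C[c:9]1[cH:6]c(C2CC2)[cH:10][n:4][n:8]1`, a pyridazine with one six-membered ring. In this ring C9-N8, C9-C6 and C10-N4 gain double-bond character, and N4-N8 gives up part of its own. C9 now bears the methyl group as a ring carbon with three neighbours.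

Both barriers start from the reactant at its lowest located minimum; B3LYP-D3(BJ)/def2-SVP is the level of geometries, harmonic frequencies and energies alike; the gas is ideal, 1 atm, 298.15 K; in this class one molecule passes through the saddle point. A Gibbs free energy of activation adds to the electronic barrier the changes in zero-point energy, thermal enthalpy and, times minus the temperature, entropy. A correction of -0.9 kcal/mol leads from this step's barrier of 1.2 kcal/mol in electronic energy to 0.3 kcal/mol in free energy. By itself the entropy term is -0.1 kcal/mol: on one molecule's way to the saddle point, translation and nearly all rotation stay as they were. With 53 of the class's steps counted the median correction is -0.8 kcal/mol; four in five range from -1.0 kcal/mol to -0.7 kcal/mol; the step told here lies inside that range. Expect a further step's barrier in free energy to be its electronic barrier less 0.8 kcal/mol, with a margin of 0.2 kcal/mol, as in at least four of five counted steps of the class. Applied here the rule yields 0.4 kcal/mol, the calculation 0.3 kcal/mol; that leaves 0.1 kcal/mol, which is inside the margin.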